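Which bonds have to be made and broken in `O=[c:9]1[o:4][n:3][c:8]([CH2:5]c2ccc(-c3cccc(F)c3)cc2)[o:1]1>>O=[C:9]=[O:4].Fc1cccc(-c2ccc([CH2:5][N:3]=[C:8]=[O:1])cc2)c1`, and what is each molecule on the two sides?

One bond has to be made and three have to be broken: C5-N3 forms, while C5-C8, N3-O4 and C9-O1 break. As drawn, from left to right, this step is a loss of carbon dioxide from a dioxazolone to an isocyanate (the Lossen type). Take the left side. The reactant `O=[c:9]1[o:4][n:3][c:8]([CH2:5]c2ccc(-c3cccc(F)c3)cc2)[o:1]1` holds a five-membered ring of C9, O4, N3, C8 and O1. C9 lies between the ring oxygens O4 and O1, and it carries a third oxygen outside the ring through a double bond. O4 links C9 to N3. C8 stands between N3 and O1, and it bears the methylene carbon C5 with its two hydrogens. C5 is attached to a benzene ring, and para to that link this ring carries a second benzene ring. The second ring has a fluorine meta to the bond between the two rings.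

The right side has two separate molecules. One is carbon dioxide `O=[C:9]=[O:4]`, built from C9, O4 and the oxygen that stood outside the ring. In it, O4-C9 rises to a double bond. The other is the isocyanate `[O:1]=[C:8]=[N:3][CH2:5]c1ccc(-c2cccc(F)c2)cc1`. C5 passes from C8 to N3, and the chain of labelled atoms runs C5, N3, C8, O1. N3 has C5 and C8 as its two neighbours, with no hydrogen on it. C8-O1 rises to a double bond, and C8 is a carbon with two neighbours, N3 and O1.

The energies are electronic, in the gas phase; a reaction energy is the difference between the separate, relaxed molecules of the two sides; one set of geometries, optimised at B3LYP-D3(BJ)/def2-SVP, serves both levels. The reaction energy of this step is -41.8 kcal/mol at B3LYP/def2-SVP, -38.5 kcal/mol at B3LYP-D3(BJ)/def2-SVP; the shift is +3.3 kcal/mol. Within the class, over 256 counted steps, the same change of level shifts the reaction energy by +3.5 kcal/mol in the median, by +3.2 kcal/mol to +4.2 kcal/mol in eight of ten; among those counted, this step lies inside that span. With a further step of this class in hand, the estimate of the reaction energy at B3LYP-D3(BJ)/def2-SVP is the value at B3LYP/def2-SVP plus 3.5 kcal/mol; the margin is 0.7 kcal/mol, as far as that span reaches from the median; that margin is on the change of level alone. This step by the rule: -41.8 kcal/mol plus 3.5 kcal/mol comes to -38.3 kcal/mol, where B3LYP-D3(BJ)/def2-SVP gives -38.5 kcal/mol; the difference, 0.2 kcal/mol, is inside the margin.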